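`N#Cc1ccc([C:1]2=[CH:2][CH2:9][CH:3]=[CH:10][CH2:6]2)cc1`

The bonds at issue are H9-H6, H9-C9 and C6-H6, in the reaction `N#Cc1ccc([C:1]2=[CH:2][CH2:9][CH:3]=[CH:10][CH2:6]2)cc1>>N#Cc1ccc(-[c:1]2[cH:2][cH:9][cH:3][cH:10][cH:6]2)cc1.[H][H]`. The step drawn here, read from left to right, is a loss of dihydrogen from a cyclohexa-1,4-diene to an arene. The reactant is a six-membered carbon ring with double bonds at C2-C1 and C10-C3. C1 carries a benzene ring, and that benzene ring bears a cyano group at the position opposite C1. C9 and C6 are the two methylene carbons of the six-membered ring, and they are not bonded to each other: C9 lies between C2 and C3, each with one hydrogen, and C6 lies between C10, with one hydrogen, and C1, with none. H9-C9 breaks, C6-H6 breaks, and H9-H6 forms, which gives dihydrogen as the second product. C9-C2, C9-C3, C1-C6 and C6-C10, drawn single in the reactant, gain double-bond character, and C2-C1 and C10-C3, drawn double there, become bonds of the arene ring. The other product has two benzene rings joined through C1. The level is B3LYP-D3(BJ)/def2-SVP throughout, and the kind of energy is electronic; nothing was optimised in a solvent model: the gas-phase geometries are kept, and the energy in such a model is computed on them as they are; a barrier is counted from the reactant at its lowest located minimum. For this step a barrier of 46.3 kcal/mol in the gas phase stands beside one of 46.0 kcal/mol in a conductor-like polarizable continuum model of acetonitrile; the shift with the change of medium is -0.3 kcal/mol. Across the 117 steps counted in this class, the same change of medium shifts the barrier by -0.3 kcal/mol in the median, and by -0.5 kcal/mol to -0.1 kcal/mol in eight of ten; this step, itself counted, lies within that span. With a further step of the class in view, take 0.3 kcal/mol off the value in the gas phase, and the result estimates that step's barrier in the conductor-like model of acetonitrile; the margin that goes with the estimate is 0.2 kcal/mol, the span's greatest distance from the median; such a margin leaves the continuum model's own error aside; with 0.2 kcal/mol of margin on 0.3 kcal/mol, eight cases of ten share the sign of the shift, while its size runs from -0.5 kcal/mol to -0.1 kcal/mol. Put to this step, the rule gives 46.3 kcal/mol less 0.3 kcal/mol, or 46.0 kcal/mol: to the tenth the barrier computed in the conductor-like model of acetonitrile; with nothing taken off the gap would be 0.3 kcal/mol.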